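`[H]/N=[C:5](/C#N)[C:4](=[O:1])[N:2](C)O`

A cyano group and an imine nitrogen sit on C5, and a methyl group and a hydroxyl group sit on N2, in `[H]/N=[C:5](/C#N)[C:4](=[O:1])[N:2](C)O>>[O+:1]#[C-:4].[H]/N=[C:5](/C#N)[N:2](C)O`. This step is classed by the bonds that change in it: a carbon-nitrogen bond forms, a carbon-carbon bond breaks, a carbon-nitrogen bond breaks and a carbon-oxygen double bond becomes a triple bond; the other members are steps that start from one molecule, taken from a public data set and computed anew, that share this pattern. Membership goes by the changing bonds and by which of them share an atom, not by what else the molecule bears; the largest member has 10 non-hydrogen atoms. The starting molecule is one open chain, with no ring as drawn. C4 is a carbonyl carbon lying between C5 and N2, joined to each by a single bond and to O1 by a double bond. O1 has no other neighbour. C5 is an imine carbon: its double bond goes to a nitrogen that bears one hydrogen. N2 carries three single bonds, to C4, to the methyl carbon and to the oxygen of the hydroxyl group, and it has no hydrogen of its own. The bonds C4-C5 and N2-C4 break, and the carbonyl carbon leaves the chain with O1 still on it. C4-O1 rises to a triple bond, and the fragment that departs is carbon monoxide, drawn with a formal positive charge on O1 and a formal negative charge on C4. N2-C5 is the new bond: in the other product, C5 bears N2 directly. At the saddle point N2, C4 and C5 form a ring of three atoms, with O1 outside it. The two barriers are taken from the minimum at the reactant end of the path; one level serves throughout, B3LYP-D3(BJ)/def2-SVP, for geometries and harmonic frequencies too; free energies are for an ideal gas at 1 atm, 298.15 K; in this class one molecule passes through the saddle point. The Gibbs free energy of activation is the electronic barrier plus the changes in zero-point energy and thermal enthalpy, plus the entropy term, which is minus the temperature times the change in entropy. This step has an electronic barrier of 76.7 kcal/mol; in free energy it stands at 74.9 kcal/mol: a correction of -1.8 kcal/mol. The class is counted over 61 steps: their median correction is -2.4 kcal/mol, and four in five of them fall between -3.4 kcal/mol and -1.4 kcal/mol; the step told here lies inside that range. For a further step of the class: its electronic barrier less 2.4 kcal/mol, margin 1.0 kcal/mol: enough in at least four of five counted steps. Applied here the rule yields 74.3 kcal/mol, the calculation 74.9 kcal/mol; that leaves 0.6 kcal/mol, which is inside the margin.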